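The bonds to be made in `CC/[CH:9]=[CH:2]/[CH:8]=[O:3].CC(C)O[CH:5]=[CH2:1]>>CC[C@H:9]1[CH:2]=[CH:8][O:3][C@@H:5](OC(C)C)[CH2:1]1` are C9-C1 and O3-C5. C9-C2, C8-O3 and C1-C5 each drop to a single bond, and C2-C8 rises to a double bond. As drawn, the product holds a ring of six atoms: O3, C5, C1, C9, C2 and C8. The isopropoxy group stands on C5 and the ethyl group on C9. As drawn, from left to right, this step is a hetero-Diels-Alder reaction of a heterodiene with an alkene.

Where does the geometry come from? The saddle point and the minima on both sides were optimised at B3LYP-D3(BJ)/def2-SVP in the gas phase. At the saddle point the reacting atoms form a ring of six atoms, and the shape is endo. Every other level is a single point on those geometries.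

How high is the barrier at the geometry's own level? Unless something else is named, an energy here is an electronic energy at B3LYP-D3(BJ)/def2-SVP in the gas phase and a barrier is counted from the separated molecules. For this saddle point the calculation finds an 11.2 kcal/mol barrier at B3LYP-D3(BJ)/def2-SVP in the gas phase, in electronic energy, above the separated molecules.

What does each of the other levels give for the same saddle point? Start with the pair that differ in basis set alone. One of them gives an 18.6 kcal/mol barrier at B3LYP/6-31G(d)//B3LYP-D3(BJ)/def2-SVP in the gas phase, in electronic energy, above the separated molecules. The other gives an 18.8 kcal/mol barrier at B3LYP/def2-SVP//B3LYP-D3(BJ)/def2-SVP in the gas phase, in electronic energy, above the separated molecules. A third level differs from the geometry's own level in basis set alone, and it gives a 15.7 kcal/mol barrier at B3LYP-D3(BJ)/def2-TZVP//B3LYP-D3(BJ)/def2-SVP in the gas phase, in electronic energy, above the separated molecules. Two levels remain. One of them gives a 13.9 kcal/mol barrier at M06-2X/6-31G(d)//B3LYP-D3(BJ)/def2-SVP in the gas phase, in electronic energy, above the separated molecules. The last gives a 9.4 kcal/mol barrier at PBE0-D3(BJ)/def2-SVP//B3LYP-D3(BJ)/def2-SVP in the gas phase, in electronic energy, above the separated molecules.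

What energy separates the two sides of the reaction? The geometry's own level gives a -31.9 kcal/mol reaction energy at B3LYP-D3(BJ)/def2-SVP in the gas phase, in electronic energy, between the separate, relaxed molecules of the two sides. The pair from above gives a -23.7 kcal/mol reaction energy at B3LYP/6-31G(d)//B3LYP-D3(BJ)/def2-SVP in the gas phase, in electronic energy, between the separate, relaxed molecules of the two sides, and then a -24.4 kcal/mol reaction energy at B3LYP/def2-SVP//B3LYP-D3(BJ)/def2-SVP in the gas phase, in electronic energy, between the separate, relaxed molecules of the two sides. The third level gives a -23.2 kcal/mol reaction energy at B3LYP-D3(BJ)/def2-TZVP//B3LYP-D3(BJ)/def2-SVP in the gas phase, in electronic energy, between the separate, relaxed molecules of the two sides. The remaining two give a -37.9 kcal/mol reaction energy at M06-2X/6-31G(d)//B3LYP-D3(BJ)/def2-SVP in the gas phase, in electronic energy, between the separate, relaxed molecules of the two sides, and then a -40.3 kcal/mol reaction energy at PBE0-D3(BJ)/def2-SVP//B3LYP-D3(BJ)/def2-SVP in the gas phase, in electronic energy, between the separate, relaxed molecules of the two sides.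

By how much does each barrier differ from the one at the geometry's own level? Taking the pair again, set against B3LYP-D3(BJ)/def2-SVP, B3LYP/6-31G(d)//B3LYP-D3(BJ)/def2-SVP raises the barrier, counted from the separated molecules, by 7.4 kcal/mol; both barriers are in electronic energy in the gas phase. For its second member, set against B3LYP-D3(BJ)/def2-SVP, B3LYP/def2-SVP//B3LYP-D3(BJ)/def2-SVP raises the barrier, counted from the separated molecules, by 7.6 kcal/mol; both barriers are in electronic energy in the gas phase. With the third level, set against B3LYP-D3(BJ)/def2-SVP, B3LYP-D3(BJ)/def2-TZVP//B3LYP-D3(BJ)/def2-SVP raises the barrier, counted from the separated molecules, by 4.5 kcal/mol; both barriers are in electronic energy in the gas phase. Of the remaining two, set against B3LYP-D3(BJ)/def2-SVP, M06-2X/6-31G(d)//B3LYP-D3(BJ)/def2-SVP raises the barrier, counted from the separated molecules, by 2.7 kcal/mol; both barriers are in electronic energy in the gas phase. And for the last, set against B3LYP-D3(BJ)/def2-SVP, PBE0-D3(BJ)/def2-SVP//B3LYP-D3(BJ)/def2-SVP lowers the barrier, counted from the separated molecules, by 1.8 kcal/mol; both barriers are in electronic energy in the gas phase. Outside that comparison, ωB97M-V/def2-TZVP, which benchmarks usually find more accurate, gives this step a barrier of 17.5 kcal/mol and a reaction energy of -31.7 kcal/mol on the same geometries.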